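Exam question: follow `COC(=O)[CH2:1][C:6]1([N+:7](=[O:4])[O-:3])CCC1>>COC(=O)[CH:1]=[C:6]1CCC1.[N:7](=[O:4])[OH:3]` along its path from the reactant end to the product end, and state where its transition state lies, how high its barrier is and how its bonds change.

The path starts at `COC(=O)[CH2:1][C:6]1([N+:7](=[O:4])[O-:3])CCC1`, a methyl ester with a four-membered carbon ring. The ring carbon C6 carries the nitro group through the bond C6-N7 and is joined to C1. C1 carries the ester group and two hydrogens, of which H1 is the one that moves. N7 bears two oxygens, O3 and O4, and the drawing puts a formal positive charge on N7 and a formal negative charge on O3.

As drawn, from left to right, this step is a five-centre loss of nitrous acid from a nitroalkane.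

Two bonds break in the drawing, H1-C1 and C6-N7, and one forms, H1-O3. H1 passes from C1 to O3, an oxygen of the nitro group on the neighbouring carbon. C1-C6 rises to a double bond. The two products are `COC(=O)[CH:1]=[C:6]1CCC1`, which keeps the ring and the ester group, and `[O:4]=[N:7][OH:3]`, which holds N7, O3, O4 and H1.

What the answer needs now is the path itself, with its energies and bond orders. Unless something else is named, an energy here is an electronic energy at B3LYP-D3(BJ)/def2-SVP in the gas phase and a barrier is counted from the minimum at the reactant end of the path. The bond orders are of Wiberg's kind, in the IAO basis and the charges are IAO charges.

Look at H1, O3 and the bond C6-N7: at 3% of the stretch of the path in which the bonds change, the electronic energy at B3LYP-D3(BJ)/def2-SVP in the gas phase is 9.1 kcal/mol above the minimum at the reactant end of the path, with H1-O3 at 2.08 Å (bond order 0.02), H1-C1 at 1.10 Å (0.89), C6-N7 at 1.66 Å (0.77).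

How high is the barrier on the way across? The climb comes out as a 40.2 kcal/mol barrier at B3LYP-D3(BJ)/def2-SVP in the gas phase, in electronic energy, above the minimum at the reactant end of the path. Right beside it stands a 43.1 kcal/mol barrier at ωB97M-V/def2-TZVP//B3LYP-D3(BJ)/def2-SVP in the gas phase, in electronic energy, above the minimum at the reactant end of the path.

Where does the transition state lie? The transition state comes at 68% of the stretch of the path in which the bonds change. Is it early or late? Early or late is judged here by the bond orders: on average the three forming and breaking bonds have come 61% of their way at the transition state (early under 40%, late over 60%), which makes it late; the place on the way, in per cent of the stretch, is a second measure.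

Along the path the bonds change in one stage. Do H1-C1 and H1-O3 change together or one after the other? Along the path H1-C1 and H1-O3 change together. And where is C6-N7, the other bond that breaks, half changed? C6-N7 is half changed at 55% of the stretch of the path in which the bonds change.

Turn now to O3, the new partner of H1: at 99% of the stretch of the path in which the bonds change, the electronic energy at B3LYP-D3(BJ)/def2-SVP in the gas phase is 28.6 kcal/mol above the minimum at the reactant end of the path, with H1-O3 at 0.99 Å (bond order 0.77), H1-C1 at 1.92 Å (0.06), C6-N7 at 2.36 Å (0.06).

From the point at 99% of that stretch the energy has 10.6 kcal/mol yet to fall to the minimum at the product end of the path. The step carries a reaction energy of 18.0 kcal/mol at B3LYP-D3(BJ)/def2-SVP in the gas phase, in electronic energy, between the minima at the two ends of the path.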